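Question: for the step `C[CH:5](C#N)[CH:4](O)[C-:2]=[NH2+:9]>>C[CH:5](C#N)/[C:2]([NH2:9])=[CH:4]/O`, what would one forecast from the structures alone for the barrier, for the lengths of the two changing bonds to C5 and for the place of the transition state, and what does the calculation give?

The forecaster thought at once of a shift of a carbon atom from one neighbour to the next. As drawn, the reactant `C[CH:5](C#N)[CH:4](O)[C-:2]=[NH2+:9]` has C5, which bears a methyl group and a cyano group, bonded to C4, and C4 bears the hydroxyl group. C4 is in turn bonded to C2, which carries a formal negative charge and is double-bonded to N9, which carries the formal positive charge. In the product `C[CH:5](C#N)/[C:2]([NH2:9])=[CH:4]/O` the formal charges are gone, the amino group sits on C2 and the hydroxyl group on C4. C5-C2 forms and C5-C4 breaks. In the drawn structures C2-N9 drops to a single bond and C2-C4 rises to a double bond.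

The forecaster reasoned that the electron pair on C2 reaches for C5 and pushes C4 away. It reasoned that the cyano group should help by taking up negative charge while C5 hangs between its two partners. The forecaster judged the methyl group to be a bystander. The hydroxyl group was thought to give the departing end only some support. Against this help, the forecaster argued that a saturated carbon moving onto an anionic centre would have to pass through a tight arrangement of three atoms with poor overlap of the migrating orbital. A barrier that is not easy to cross was therefore expected.

On the geometry, the forecaster pictured C5 roughly evenly placed above the two carbons between which it moves. The breaking bond was expected to be slightly the longer of the two, since the forecaster assumed that the old bond would already be much stretched while the new one would not yet be made. On the place of the transition state, the forecaster thought that the collapse of separated charges into a neutral product should release much energy. It reasoned that the bridged geometry should work against an early saddle point, so a central one was expected.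

Now the computed structures. The reacting atoms C5, C4 and C2 make up a ring of three atoms at the saddle point. The old bond starts as C5-C4 at 1.55 Å at the reactant end of the path, and the optimised saddle point has C5-C4 at 2.09 Å at the transition state. For this breaking bond, the forecast of 2.10 Å for C5-C4 was 0.01 Å too long, which counts as a hit. The new bond appears there as C5-C2 at 2.13 Å and ends as C5-C2 at 1.52 Å at the product end of the path. The blind forecast of 2.05 Å for C5-C2 at the transition state was 0.08 Å too short, which counts as a hit.

Lengths alone leave open how much bonding has changed hands. A word on the measures: the charges are IAO charges and the bond orders are of Wiberg's kind, in the IAO basis, at B3LYP-D3(BJ)/def2-SVP. By these measures the saddle point shows C5-C4 with a bond order of 0.41 at the transition state and C5-C2 with a bond order of 0.32. The two bonds that flank them stand as C2-N9 with a bond order of 1.37 and C2-C4 with a bond order of 1.35. Counted as progress, on average the two forming and breaking bonds stand at 45% of their change in bond order. As to where the saddle point lies, the blind forecast that the transition state would be central holds: the saddle point is central.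

What remains is the height of the climb. The convention comes with it: unless something else is named, an energy here is an electronic energy at ωB97M-V/def2-TZVP on geometries from B3LYP-D3(BJ)/def2-SVP in the gas phase, and a barrier is counted from the minimum at the reactant end of the path. The calculation finds a barrier in electronic energy above the minimum at the reactant end of the path at ωB97M-V/def2-TZVP//B3LYP-D3(BJ)/def2-SVP in the gas phase that comes to 39.3 kcal/mol. Set against that number, the blind forecast of 33.0 kcal/mol for the barrier in electronic energy above the minimum at the reactant end of the path at ωB97M-V/def2-TZVP//B3LYP-D3(BJ)/def2-SVP in the gas phase was 6.3 kcal/mol too low.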